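`C/[N+:4]([CH2-:6])=[CH:2]/[C:5](C)=O.CO[CH:8]=[CH2:9]`

The azomethine ylide `C/[N+:4]([CH2-:6])=[CH:2]/[C:5](C)=O` carries an acetyl group on C2, while its other end, C6, is a bare methylene bonded to N4, which also bears a methyl group. Its partner is an alkene with one substituent, standing on C8, and C9 is a bare methylene end. In the methoxy member the alkene is `C=COC`; in the nitro member it is `C=C[N+](=O)[O-]`. The methoxy member is drawn as `C/[N+:4]([CH2-:6])=[CH:2]/[C:5](C)=O.CO[CH:8]=[CH2:9]>>CO[C@H:8]1[CH2:6][N:4](C)[C@H:2]([C:5](C)=O)[CH2:9]1`. C2-C9 and C6-C8 are the new bonds in both reactions, and a ring closes. One thing differs between the two: the group on C8, an atom that gains a bond.

What should that one group do to the barrier? The forecaster reasoned that the acetyl group on C2 made the ylide a comparatively poor nucleophile. The forecaster judged C6 to be the more nucleophilic end, probably mistakenly, since in such an ylide that end is usually the enolate-like carbon, here C2. The forecaster argued that the nitro group would drain electron density from the double bond and make the alkene a powerful acceptor. The forecaster reasoned that the methoxy group would donate into the double bond and leave only a weak frontier interaction with such a dipole. The forecaster concluded that the nitro member would have the lower barrier, and it guessed a figure for the gap.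

The level is ωB97M-V/def2-TZVP//B3LYP-D3(BJ)/def2-SVP in the gas phase, the energies are given in electronic energy and a barrier is counted from the separated molecules, unless something else is named. For the order of the two barriers, the blind forecast that the nitro member would have the lower barrier holds: the barrier in electronic energy above the separated molecules at ωB97M-V/def2-TZVP//B3LYP-D3(BJ)/def2-SVP in the gas phase for the nitro member, -5.0 kcal/mol, is lower than that for the methoxy member, 10.2 kcal/mol. The blind forecast of 6.0 kcal/mol for the gap by which the nitro member would lie below the other, both barriers taken in electronic energy above the separated molecules at ωB97M-V/def2-TZVP//B3LYP-D3(BJ)/def2-SVP in the gas phase, came out 9.2 kcal/mol too small. Read from one member to the other, the barrier in electronic energy above the separated molecules at ωB97M-V/def2-TZVP//B3LYP-D3(BJ)/def2-SVP in the gas phase of the methoxy member lies 15.2 kcal/mol above that of the nitro member.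

What happens at the carbon that carries the group? The next bond to ask about is C6-C8. C6-C8 at the transition state of the methoxy member, 2.21 Å, is shorter than that bond at the transition state of the nitro member, 2.45 Å. The bond orders are of Wiberg's kind, in the IAO basis, at B3LYP-D3(BJ)/def2-SVP. In terms of progress, the share of its change in bond order that C6-C8 has made at the transition state of the methoxy member, 38%, is larger than that at the transition state of the nitro member, 20%.

And at the other alkene carbon, C9, which carries no substituent? C2-C9 at the transition state of the nitro member, 2.24 Å, is shorter than that bond at the transition state of the methoxy member, 2.45 Å. The share of its change in bond order that C2-C9 has made at the transition state of the nitro member, 31%, and that at the transition state of the methoxy member, 27%, are about the same.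

How do the two distances stand within each member? C6-C8 at the transition state of the nitro member, 2.45 Å, is longer than C2-C9, 2.24 Å, and C2-C9 at the transition state of the methoxy member, 2.45 Å, is longer than C6-C8, 2.21 Å. As for the position of the saddle point along the path, the transition state is early in both members.

Where does the step end? The reaction energy in electronic energy between the separate, relaxed molecules of the two sides at ωB97M-V/def2-TZVP//B3LYP-D3(BJ)/def2-SVP in the gas phase for the nitro member, -58.9 kcal/mol, is lower than that for the methoxy member, -51.6 kcal/mol.

And with the energies taken at the geometry's own level? The barrier in electronic energy above the separated molecules at B3LYP-D3(BJ)/def2-SVP in the gas phase for the methoxy member, 6.1 kcal/mol, is higher than that for the nitro member, -9.5 kcal/mol.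

Which distance at the transition state goes along with the barrier in this pair?

In this pair the lower barrier in electronic energy above the separated molecules at ωB97M-V/def2-TZVP//B3LYP-D3(BJ)/def2-SVP in the gas phase goes with the shorter C2-C9 distance at the transition state.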